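I start with the drawn structures. The diene is `[CH2:2]=[CH:6][C:1](=[CH2:3])Br` in both reactions, with bromine on C1. One dienophile is `CO/[CH:4]=[CH:5]/C=O`, the other `O=C/[CH:5]=[CH:4]/C(F)(F)F`. Each has an aldehyde group on C5. The methoxy member has its methoxy group on C4, and the trifluoromethyl member has its trifluoromethyl group on the same carbon. The diene and the aldehyde stay the same throughout, so the one thing I vary is that group. Two bonds form: C2-C5 and C3-C4. The varied group sits on C4, an atom that gains a bond.

What would one expect from the structures alone? The forecaster reasoned that the barrier depended on how readily the dienophile took up electron density from the diene. It reasoned that a methoxy group on C4 would blunt the acceptor power of the dienophile. It expected a trifluoromethyl group to reinforce the pull of the aldehyde. The forecaster concluded that the trifluoromethyl member would have the lower barrier. The forecaster guessed a size for the gap as well.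

Now the energies. Energies are given in electronic energy at ωB97M-V/def2-TZVP//B3LYP-D3(BJ)/def2-SVP in the gas phase, unless something else is named, and a barrier is counted from the separated molecules. On the direction of the effect, the blind forecast that the trifluoromethyl member would have the lower barrier holds: the barrier in electronic energy above the separated molecules at ωB97M-V/def2-TZVP//B3LYP-D3(BJ)/def2-SVP in the gas phase for the trifluoromethyl member, 14.8 kcal/mol, is lower than that for the methoxy member, 24.1 kcal/mol. The blind forecast of 4.0 kcal/mol for the gap by which the trifluoromethyl member would lie below the other, both barriers taken in electronic energy above the separated molecules at ωB97M-V/def2-TZVP//B3LYP-D3(BJ)/def2-SVP in the gas phase, came out 5.3 kcal/mol too small. I fix the effect of the swap: the barrier in electronic energy above the separated molecules at ωB97M-V/def2-TZVP//B3LYP-D3(BJ)/def2-SVP in the gas phase of the methoxy member lies 9.3 kcal/mol above that of the trifluoromethyl member.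

Now the transition states. By bond order is meant the Wiberg bond order in the IAO basis, by charge the IAO charge, at B3LYP-D3(BJ)/def2-SVP. I keep the two forming bonds apart. The group stands on C4. The bonds to ask about are C3-C4 and then C2-C5. C3-C4 is further along than C2-C5 at the transition state of the methoxy member. At the transition state of the trifluoromethyl member, C2-C5 is less advanced than C3-C4. How far have the two bonds come? The mean share of their change in bond order that the two forming bonds have made at the transition state of the trifluoromethyl member, 33%, is smaller than that at the transition state of the methoxy member, 40%. The transition state is early in both members.

Next I take the atom that carries the group. The charge on C4 at the transition state of the trifluoromethyl member, -0.15 e, is more negative than that at the transition state of the methoxy member, 0.11 e. The diene termini and the evenness of the two bonds come next. The two members are about the same in the charge on C2, the charge on C3 and the synchronicity, all at the transition state.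

Where does the step end? The reaction energy in electronic energy between the separate, relaxed molecules of the two sides at ωB97M-V/def2-TZVP//B3LYP-D3(BJ)/def2-SVP in the gas phase for the trifluoromethyl member, -50.7 kcal/mol, is lower than that for the methoxy member, -39.6 kcal/mol. I look at the barriers once again: the barrier in electronic energy above the separated molecules at B3LYP-D3(BJ)/def2-SVP in the gas phase for the trifluoromethyl member, 6.7 kcal/mol, is lower than that for the methoxy member, 17.1 kcal/mol.

That leaves C5, the carbon with the aldehyde group. The charge on C5 at the transition state of the methoxy member, -0.26 e, is more negative than that at the transition state of the trifluoromethyl member, -0.20 e. Does the charge on C5 go along with the barrier here?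

In this pair the lower barrier in electronic energy above the separated molecules at ωB97M-V/def2-TZVP//B3LYP-D3(BJ)/def2-SVP in the gas phase goes with the less negative charge on C5 at the transition state.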